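The bonds to be made and broken are all in view in `[CH:3]#[N+:2][NH-:4].O=C(C(F)(F)F)[CH:9]=[CH2:8]>>O=C(C(F)(F)F)[C@H:9]1[CH:3]=[N:2][NH:4][CH2:8]1`. The step drawn here, read from left to right, is a 1,3-dipolar cycloaddition of a nitrile imine to an alkene.

Which bonds change as drawn? C3-C9 forms and N4-C8 forms, so two new bonds join the molecules. Nothing breaks outright: C3-N2 drops to a double bond and C9-C8 drops to a single bond.

What is the first molecule? In `[CH:3]#[N+:2][NH-:4]` three heavy atoms stand in a chain: C3, N2 and N4. C3 is the carbon end; it bears one hydrogen and a triple bond to N2. N2 carries a formal positive charge. N4 is the nitrogen end, singly bonded to N2; it bears one hydrogen and a formal negative charge.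

What is the second? In `O=C(C(F)(F)F)[CH:9]=[CH2:8]` the double bond joins C9 and C8. C8 is a methylene end, bearing two hydrogens. C9 bears one hydrogen and a carbonyl group, and the carbonyl carbon in turn bears the trifluoromethyl group.

Which atoms pair up? The carbon end C3 takes C9, the alkene carbon with the carbonyl group on it, and the nitrogen end N4 takes C8, the methylene end. At the saddle point the reacting atoms form a ring of five atoms, and the carbonyl group is s-cis to the C9-C8 double bond.

What is new in the product? The molecule `O=C([C@H:9]1[CH:3]=[N:2][NH:4][CH2:8]1)C(F)(F)F` holds a ring of five atoms, closed by C3-C9 and N4-C8, and the formal charges are gone. C9 is now a ring carbon bearing one hydrogen and the carbonyl group, drawn with a defined configuration.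

The geometries come from B3LYP-D3(BJ)/def2-SVP; the barriers, electronic energies in the gas phase, count from the complex of the two partners. The two molecules first bind to a complex that lies 8.4 kcal/mol below them at B3LYP-D3(BJ)/def2-SVP; the saddle point lies above that complex and 3.3 kcal/mol below the separated molecules: hence the barriers here count from the complex. One caution: in a basis of this size each partner borrows the other's basis functions once the two are close, which lowers the complex and the transition state by a few kcal/mol against the separated molecules (basis-set superposition).

From B3LYP-D3(BJ)/def2-SVP to ωB97M-V/def2-TZVP this step's barrier goes from 5.1 kcal/mol to 6.3 kcal/mol: by +1.2 kcal/mol. The class's own record, 285 steps computed alike: a median move of +1.8 kcal/mol, eight of ten from +0.5 kcal/mol to +3.1 kcal/mol: this step lies inside that span. Add the class's median to a barrier at B3LYP-D3(BJ)/def2-SVP: in eight of ten or more of these steps the sum lay within 1.3 kcal/mol of the barrier at ωB97M-V/def2-TZVP; on a next step of the class allow for as much. This step's own sum, 6.9 kcal/mol, misses its barrier at ωB97M-V/def2-TZVP by 0.6 kcal/mol: within the allowance; taken as it is, the barrier at B3LYP-D3(BJ)/def2-SVP misses that at ωB97M-V/def2-TZVP by 1.2 kcal/mol; this step is itself among the 285 steps counted.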